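In `C[C:2](C)=[C:4]=O.C[C:6]#[C:5]C#N>>C[C:2]1(C)[C:4](=O)[C:6](C)=[C:5]1C#N`, two methyl groups sit on C2, and C2 is doubly bonded to C4, which also carries the oxygen; across the triple bond, C6 bears a methyl group and C5 a cyano group. As drawn, from left to right, this step is a [2+2] cycloaddition of a ketene with an alkyne to a cyclobutenone. One reactant, `C[C:2](C)=[C:4]=O`, is the ketene: C4 has just two neighbours, C2 and the oxygen, with a double bond to each. Neither C2 nor C4 bears a hydrogen. The other reactant, `C[C:6]#[C:5]C#N`, is the alkyne, and its two triple-bonded carbons C6 and C5 bear no hydrogen either. This molecule holds a second triple bond, between carbon and nitrogen in the cyano group, and that group stays as it is in the step. Neither reactant contains a ring, and neither carries a formal charge. Four carbon atoms react, two from each molecule. C2, the ketene carbon with the two methyl groups, is joined to C5, the alkyne carbon with the cyano group: C2-C5 forms. C4 is joined to C6, the alkyne carbon with the methyl group: C4-C6 forms. Two bonds form and none breaks. C2-C4 drops to a single bond, and C6-C5 is a double bond in the product. The new bonds close a four-membered carbon ring. In it, C4 is a ring ketone carbon, C2 is a saturated carbon holding both methyl groups, and the ring double bond carries the methyl group at C6 and the cyano group at C5. Both barriers are electronic energies in the gas phase, counted from the separated molecules, on geometries from B3LYP-D3(BJ)/def2-SVP. At B3LYP-D3(BJ)/def2-SVP this step's barrier is 21.3 kcal/mol, at ωB97M-V/def2-TZVP 30.0 kcal/mol: a move by +8.7 kcal/mol. That move has a median of +6.8 kcal/mol in its class (65 steps computed alike) and runs from +5.8 kcal/mol to +8.1 kcal/mol in eight of ten: this step lies over the upper end of that span. In eight of ten or more of these steps the class's median, added to the barrier at B3LYP-D3(BJ)/def2-SVP, gave the barrier at ωB97M-V/def2-TZVP to within 1.3 kcal/mol: on a next step of the class computed alike allow for that much. On this step itself 21.3 kcal/mol with the median added gives 28.1 kcal/mol, 1.9 kcal/mol from the 30.0 kcal/mol at ωB97M-V/def2-TZVP: outside that allowance; taken as it is, the barrier at B3LYP-D3(BJ)/def2-SVP misses that at ωB97M-V/def2-TZVP by 8.7 kcal/mol; this step is itself among the 65 steps counted.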